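What sits on the atoms that react? The step as drawn is `C/[CH:5]=[N+:3](/C)[O-:4].C[C:9]#[C:7]c1ccccn1>>C[C@H:5]1[N:3](C)[O:4][C:7](c2ccccn2)=[C:9]1C`. On the left, C5 carries a methyl group and one hydrogen, and it is double-bonded to N3. N3 carries a methyl group of its own and O4, with a formal positive charge on N3 and a formal negative charge on O4. In the other molecule, C7 bears a pyridine ring, joined through the ring carbon next to the ring nitrogen, and C9 bears a methyl group. The two carbons are joined by a triple bond.

What must change? The right-hand side shows the new bonds C5-C9 and O4-C7, so two bonds form. The carbon with the pyridine ring is now bonded to oxygen, and the carbon with the methyl group is bonded to C5. C5-N3 drops to a single bond, and C9-C7 is drawn double in the product, where the two formal charges are gone. The product contains a ring of five atoms.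

The step drawn here, read from left to right, is a 1,3-dipolar cycloaddition of a nitrone to an alkyne.

The saddle point and the minima on both sides were optimised at B3LYP-D3(BJ)/def2-SVP in the gas phase, and every other level here is a single point on those geometries. At the saddle point the reacting atoms form a ring of five atoms. How high is the barrier to reaching it, and how far does that number differ from level to level? What of the reaction energy? Any energy needs its terms stated: what follows is electronic energy at B3LYP-D3(BJ)/def2-SVP in the gas phase, with each barrier counted from the separated molecules, wherever nothing else is named.

What does the dispersion term contribute to the barrier? At B3LYP-D3(BJ)/def2-SVP, in electronic energy, the D3(BJ) dispersion term lowers the barrier, counted from the separated molecules, by 8.7 kcal/mol.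

What happens if only the basis set changes? Going from B3LYP-D3(BJ)/def2-SVP to B3LYP-D3(BJ)/6-31G(d)//B3LYP-D3(BJ)/def2-SVP, in electronic energy in the gas phase, moves the barrier, counted from the separated molecules, by 0.5 kcal/mol: the two values count as about the same.

And what if the functional and the basis set both change? Going from B3LYP-D3(BJ)/def2-SVP to M06-2X/def2-TZVP//B3LYP-D3(BJ)/def2-SVP, in electronic energy in the gas phase, raises the barrier, counted from the separated molecules, by 7.8 kcal/mol. One further level remains to be tested: going from B3LYP-D3(BJ)/def2-SVP to ωB97X-D/def2-TZVP//B3LYP-D3(BJ)/def2-SVP, in electronic energy in the gas phase, raises the barrier, counted from the separated molecules, by 8.0 kcal/mol.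

Those are differences, and a sceptic also asks for the values behind them. What barrier stands at each level? With the saddle point and the minima on both sides kept as optimised at B3LYP-D3(BJ)/def2-SVP, the barrier in electronic energy above the separated molecules in the gas phase comes to 10.3 kcal/mol at B3LYP-D3(BJ)/def2-SVP, 19.0 kcal/mol at B3LYP/def2-SVP, 9.8 kcal/mol at B3LYP-D3(BJ)/6-31G(d), 18.1 kcal/mol at M06-2X/def2-TZVP and 18.3 kcal/mol at ωB97X-D/def2-TZVP.

Now the reaction energies, taken in the same order of levels. At the level of the geometries, the step comes out with a reaction energy that comes to -49.6 kcal/mol in electronic energy between the separate, relaxed molecules of the two sides at B3LYP-D3(BJ)/def2-SVP in the gas phase. Next stands a reaction energy that comes to -41.1 kcal/mol in electronic energy between the separate, relaxed molecules of the two sides at B3LYP/def2-SVP//B3LYP-D3(BJ)/def2-SVP in the gas phase. Then comes a reaction energy that comes to -50.7 kcal/mol in electronic energy between the separate, relaxed molecules of the two sides at B3LYP-D3(BJ)/6-31G(d)//B3LYP-D3(BJ)/def2-SVP in the gas phase. The two remaining levels give a reaction energy that comes to -45.9 kcal/mol in electronic energy between the separate, relaxed molecules of the two sides at M06-2X/def2-TZVP//B3LYP-D3(BJ)/def2-SVP in the gas phase and a reaction energy that comes to -46.1 kcal/mol in electronic energy between the separate, relaxed molecules of the two sides at ωB97X-D/def2-TZVP//B3LYP-D3(BJ)/def2-SVP in the gas phase.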